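Notes to self, working from the drawing: `COC(=O)C[N+:7](=[CH2:3])[O-:1].Fc1ccccc1[C:4]#[CH:5]>>COC(=O)C[N:7]1[CH2:3][C:4](c2ccccc2F)=[CH:5][O:1]1`. On the left, N7 carries a formal positive charge and O1 a formal negative charge. N7 also bears a methylene arm that ends in the methyl ester group. C3 is a bare methylene end, double-bonded to N7. In the other partner, C4 bears the phenyl ring, whose fluorine stands on the ring carbon next to the point of attachment, and C5 carries only a hydrogen. On the right there is a five-membered ring of N7, C3, C4, C5 and O1. The ring-bearing C4 is now joined to C3, and the hydrogen-bearing C5 to O1. Two bonds form, C3-C4 and O1-C5. C3-N7 drops to a single bond. C4-C5 is drawn triple on the left and double on the right.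

As drawn, from left to right, this step is a 1,3-dipolar cycloaddition of a nitrone to an alkyne.

The saddle point and the minima on both sides were optimised at B3LYP-D3(BJ)/def2-SVP, and each other level here is a single point on those geometries. What I want to pin down: how high is the barrier at the geometry's own level, what does each other level give for this same saddle point, and how far is each from the geometry's own number?

For these notes, unless the sentence names something else, read every energy as electronic energy at B3LYP-D3(BJ)/def2-SVP in the gas phase and every barrier as measured from the separated molecules. The starting entry is a barrier of 4.8 kcal/mol at B3LYP-D3(BJ)/def2-SVP in the gas phase, in electronic energy, above the separated molecules. The first single point comes out with a barrier of 13.8 kcal/mol at B3LYP/6-31G(d)//B3LYP-D3(BJ)/def2-SVP in the gas phase, in electronic energy, above the separated molecules. Next in the row stands a barrier of 10.8 kcal/mol at B3LYP-D3(BJ)/def2-TZVP//B3LYP-D3(BJ)/def2-SVP in the gas phase, in electronic energy, above the separated molecules. Keeping that basis set and changing the functional gives a barrier of 12.6 kcal/mol at M06-2X/def2-TZVP//B3LYP-D3(BJ)/def2-SVP in the gas phase, in electronic energy, above the separated molecules. The last two levels share a functional and differ in basis set. One of them has a barrier of 12.1 kcal/mol at ωB97X-D/6-311+G(d,p)//B3LYP-D3(BJ)/def2-SVP in the gas phase, in electronic energy, above the separated molecules, and the other has a barrier of 13.9 kcal/mol at ωB97X-D/def2-TZVP//B3LYP-D3(BJ)/def2-SVP in the gas phase, in electronic energy, above the separated molecules.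

Now the reaction energies, in the same order of levels. The product side starts from a reaction energy of -56.8 kcal/mol at B3LYP-D3(BJ)/def2-SVP in the gas phase, in electronic energy, between the separate, relaxed molecules of the two sides. The first single point has a reaction energy of -49.8 kcal/mol at B3LYP/6-31G(d)//B3LYP-D3(BJ)/def2-SVP in the gas phase, in electronic energy, between the separate, relaxed molecules of the two sides. Next comes a reaction energy of -47.4 kcal/mol at B3LYP-D3(BJ)/def2-TZVP//B3LYP-D3(BJ)/def2-SVP in the gas phase, in electronic energy, between the separate, relaxed molecules of the two sides. The change of functional gives a reaction energy of -53.0 kcal/mol at M06-2X/def2-TZVP//B3LYP-D3(BJ)/def2-SVP in the gas phase, in electronic energy, between the separate, relaxed molecules of the two sides. The last pair has a reaction energy of -53.3 kcal/mol at ωB97X-D/6-311+G(d,p)//B3LYP-D3(BJ)/def2-SVP in the gas phase, in electronic energy, between the separate, relaxed molecules of the two sides and a reaction energy of -52.3 kcal/mol at ωB97X-D/def2-TZVP//B3LYP-D3(BJ)/def2-SVP in the gas phase, in electronic energy, between the separate, relaxed molecules of the two sides.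

Back to the barrier, this time level by level against the geometry's own entry. Taking the first single point, in electronic energy in the gas phase, the change from B3LYP-D3(BJ)/def2-SVP to B3LYP/6-31G(d)//B3LYP-D3(BJ)/def2-SVP raises the barrier, counted from the separated molecules, by 9.0 kcal/mol. Next in the row, in electronic energy in the gas phase, the change from B3LYP-D3(BJ)/def2-SVP to B3LYP-D3(BJ)/def2-TZVP//B3LYP-D3(BJ)/def2-SVP raises the barrier, counted from the separated molecules, by 6.0 kcal/mol. With the change of functional, in electronic energy in the gas phase, the change from B3LYP-D3(BJ)/def2-SVP to M06-2X/def2-TZVP//B3LYP-D3(BJ)/def2-SVP raises the barrier, counted from the separated molecules, by 7.8 kcal/mol. For the last pair, in electronic energy in the gas phase, the change from B3LYP-D3(BJ)/def2-SVP to ωB97X-D/6-311+G(d,p)//B3LYP-D3(BJ)/def2-SVP raises the barrier, counted from the separated molecules, by 7.3 kcal/mol. And on the remaining basis set, in electronic energy in the gas phase, the change from B3LYP-D3(BJ)/def2-SVP to ωB97X-D/def2-TZVP//B3LYP-D3(BJ)/def2-SVP raises the barrier, counted from the separated molecules, by 9.1 kcal/mol.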